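`C[C:3]#[N+:1][S-:2].C/[CH:4]=[N:9]/C`

The bonds to be made are C3-N9 and S2-C4, and the reaction that asks for them is drawn as `C[C:3]#[N+:1][S-:2].C/[CH:4]=[N:9]/C>>C[C:3]1=[N:1][S:2][C@@H:4](C)[N:9]1C`.

As drawn, from left to right, this step is a 1,3-dipolar cycloaddition of a nitrile sulfide to an imine.

What stands on the left? The nitrile sulfide is an open chain: C3 carries a methyl group and is triple-bonded to N1, which bears a formal positive charge, and N1 is joined to S2, which bears a formal negative charge. The imine has a double bond N9-C4; C4 carries a methyl group and a hydrogen, and N9 carries a methyl group.

What stands on the right? One molecule, a five-membered ring of C3, N1, S2, C4 and N9, with no formal charges.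

What becomes of the other bonds? No bond breaks as drawn. C3-N1 is a double bond in the product, and N9-C4 drops to a single bond.

What do the reacting atoms carry now? N9 is bonded to three carbons: C3, C4 and its methyl group. C4 is a stereocentre, bearing S2, N9, a methyl group and a hydrogen, and it is drawn with one configuration.

The two levels differ in how the energy is computed, not in the structures: the geometries are those of B3LYP-D3(BJ)/def2-SVP; all energies are electronic energies in the gas phase; reaction energies are differences between the separate, relaxed molecules of the two sides.

From M06-2X/def2-TZVP to ωB97M-V/def2-TZVP this step's reaction energy goes from -41.3 kcal/mol to -45.8 kcal/mol, a shift of -4.5 kcal/mol.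

In this class, with 69 steps counted, the same change of level shifts the reaction energy by -4.5 kcal/mol in the median, by -5.3 kcal/mol to -3.7 kcal/mol in eight of ten; this step is among those counted and lies inside that span.

As to a further step of the class, take 4.5 kcal/mol off its reaction energy at M06-2X/def2-TZVP to estimate the one at ωB97M-V/def2-TZVP, usually to within 0.8 kcal/mol (how far that span reaches from its median); it is the shift's spread that the margin measures: how near either level comes to the true value is another matter.

On this step -41.3 kcal/mol less 4.5 kcal/mol gives -45.8 kcal/mol, which is the value computed at ωB97M-V/def2-TZVP to the tenth.

How often such an estimate holds was counted on some computed cases of the class; for further cases it may hold less often.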